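In the step `O[C:9]1=[CH:5][CH:4]=[N:2]C1>>O[C:9]12C[N:2]1[CH:4]=[CH:5]2`, a hydroxyl group sits on C9, and a methylene carbon stands next to C9 and next to N2. C5 and C4 each carry one hydrogen, and N2 carries none. What is called its class here: steps of two public data sets, computed anew, whose bonds form, break and change in order between the same elements and in the same pattern as this one's.

What is the reactant? `O[C:9]1=[CH:5][CH:4]=[N:2]C1` is a five-membered ring of four carbons and one nitrogen, with no formal charge. Read round the ring, the atoms run C9, C5, C4, N2, the methylene carbon, and back to C9. The ring holds two double bonds, one between C9 and C5 and one between C4 and N2, and the single bond C4-C5 joins them. The hydroxyl group stands on a doubly bonded carbon, so the molecule is an enol.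

Which bonds change? C9-N2 forms, between two atoms that are both bonded to the methylene carbon in the reactant. C9-C5 drops to a single bond. C4-N2 drops to a single bond. C4-C5 rises to a double bond. One bond forms, none breaks, and no hydrogen moves. The hydroxyl group stays on C9, and the two bonds to the methylene carbon stay in place.

What is new in the product? In `O[C:9]12[CH:5]=[CH:4][N:2]1C2`, the bond C9-N2 is shared by two new rings: a three-membered ring of C9, N2 and the methylene carbon, and a four-membered ring of C9, N2, C4 and C5. C9 now bears four single bonds, to oxygen, N2, C5 and the methylene carbon. N2 bears three carbons. The one double bond lies between C4 and C5, each of which keeps its hydrogen.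

Both barriers are electronic energies in the gas phase, counted from the minimum at the reactant end of the path, on geometries from B3LYP-D3(BJ)/def2-SVP. At B3LYP/def2-SVP this step's barrier is 70.3 kcal/mol, at B3LYP-D3(BJ)/def2-SVP 70.7 kcal/mol: a move by +0.4 kcal/mol. In its class, 261 steps computed alike, the same change comes to -0.1 kcal/mol in the median and to between -0.7 kcal/mol and +0.4 kcal/mol in eight of ten: this step lies at the upper edge of that span. Between B3LYP/def2-SVP and B3LYP-D3(BJ)/def2-SVP the class's median move is small, -0.1 kcal/mol: on a next step of this class computed alike it is the allowance that counts: 0.6 kcal/mol around the barrier at B3LYP/def2-SVP with the median added, as in eight of ten or more of these steps. This step's own sum, 70.2 kcal/mol, misses its barrier at B3LYP-D3(BJ)/def2-SVP by 0.5 kcal/mol: within the allowance; without the median added the miss is 0.4 kcal/mol; this step is itself among the 261 steps counted.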